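`c1coc([C@H:4]2[CH:6]=[CH:5][O:8]2)n1`

I start with the drawing. C4 carries one hydrogen and an oxazole ring, attached through the ring carbon that stands between the ring nitrogen and the ring oxygen. C4 is also bonded to O8 and C6. C5 and C6 each carry one hydrogen and share the double bond, and O8 links C5 back to C4. The small ring holds four atoms: one oxygen and three carbons.

The reaction as drawn is `c1coc([C@H:4]2[CH:6]=[CH:5][O:8]2)n1>>c1coc(/[CH:4]=[CH:6]\[CH:5]=[O:8])n1`. As drawn, from left to right, this step is a four-electron ring opening of a 2H-oxete.

Which bonds must change? O8-C4 breaks. C5-C6 drops to a single bond, C6-C4 rises to a double bond, and O8-C5 rises to a double bond. On the right, C5 is the aldehyde carbon, with O8 as its oxygen. The oxazole ring stays on C4 on both sides of the arrow.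

Before I trust a number for this step, I want to know what that number is. How high is the barrier? From which point on the energy profile is it counted? What becomes of it when the method for the energy changes on the same geometries? And what does a continuum solvent do to it?

First the ground rules: unless something else is named, an energy here is an electronic energy at ωB97M-V/def2-TZVP on geometries from B3LYP-D3(BJ)/def2-SVP in the gas phase, and a barrier is counted from the reactant at its lowest located minimum. For this ring, the calculation arrives at a barrier in electronic energy above the reactant at its lowest located minimum at ωB97M-V/def2-TZVP//B3LYP-D3(BJ)/def2-SVP in the gas phase that comes to 29.2 kcal/mol.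

A single molecule goes in, so the count starts from that molecule. The path has a minimum of its own at the reactant end, and that is a starting point too. Counted from there, the same saddle point carries a barrier in electronic energy above the minimum at the reactant end of the path at ωB97M-V/def2-TZVP//B3LYP-D3(BJ)/def2-SVP in the gas phase that comes to 29.2 kcal/mol.

Next comes the method, with the geometries left alone. What does each method make of this saddle point? On the geometries optimised at B3LYP-D3(BJ)/def2-SVP, the saddle point's and those of the minima on both sides, the barrier in electronic energy above the reactant at its lowest located minimum in the gas phase comes to 23.3 kcal/mol at B3LYP-D3(BJ)/def2-SVP, 21.8 kcal/mol at B3LYP-D3(BJ)/def2-TZVP, 27.6 kcal/mol at PBE0-D3(BJ)/def2-SVP and 29.2 kcal/mol at ωB97M-V/def2-TZVP. Now each shift against the method that produced the geometries. Set against B3LYP-D3(BJ)/def2-SVP, B3LYP-D3(BJ)/def2-TZVP//B3LYP-D3(BJ)/def2-SVP lowers the barrier, counted from the reactant at its lowest located minimum, by 1.5 kcal/mol, both in electronic energy in the gas phase. Next, set against B3LYP-D3(BJ)/def2-SVP, PBE0-D3(BJ)/def2-SVP//B3LYP-D3(BJ)/def2-SVP raises the barrier, counted from the reactant at its lowest located minimum, by 4.4 kcal/mol, both in electronic energy in the gas phase.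

Last comes the solvent. Going from the gas phase to a conductor-like polarizable continuum model of acetonitrile at B3LYP-D3(BJ)/def2-SVP, in electronic energy, lowers the barrier, counted from the reactant at its lowest located minimum, by 1.3 kcal/mol. In the other solvent, going from the gas phase to a conductor-like polarizable continuum model of toluene at B3LYP-D3(BJ)/def2-SVP, in electronic energy, moves the barrier, counted from the reactant at its lowest located minimum, by 0.7 kcal/mol, which counts as about the same. And with the other model of that solvent, going from the gas phase to the SMD (solvation model based on density) continuum model of toluene at B3LYP-D3(BJ)/def2-SVP, in electronic energy, moves the barrier, counted from the reactant at its lowest located minimum, by 0.5 kcal/mol, which counts as about the same.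

Where does the step lead? The step ends with a -29.6 kcal/mol reaction energy in electronic energy between the minima at the two ends of the path at B3LYP-D3(BJ)/def2-SVP in the gas phase. It also has a -22.2 kcal/mol reaction energy in electronic energy between the minima at the two ends of the path at ωB97M-V/def2-TZVP//B3LYP-D3(BJ)/def2-SVP in the gas phase.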